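Question: for the addition of `CC[C:6](C)=[N+:2]=[N-:9]` to `[CH2:5]=[CH:1]C=O`, follow the reaction along its computed path and state where the transition state lies and what barrier the two partners must cross.

Two bonds have to be made: C6-C1 forms and N9-C5 forms. No bond is broken outright. The labelled reaction is `CC[C:6](C)=[N+:2]=[N-:9].O=C[CH:1]=[CH2:5]>>CC[C@:6]1(C)[N:2]=[N:9][CH2:5][C@@H:1]1C=O`. In the diazo partner `CC[C:6](C)=[N+:2]=[N-:9]`, C6 carries an ethyl and a methyl group and is doubly bonded to N2, which bears the formal positive charge; N9 is the terminal nitrogen with the formal negative charge. In the second partner `O=C[CH:1]=[CH2:5]`, C1 carries the aldehyde group and C5 is the methylene end of the carbon-carbon double bond. The substituted carbon C6 therefore joins the carbon next to the aldehyde, and the terminal nitrogen N9 joins the methylene carbon. In the drawn structures C6-N2 drops to a single bond and C1-C5 drops to a single bond, while the two nitrogen atoms stay joined by a double bond and the formal charges vanish. The product `CC[C@:6]1(C)[N:2]=[N:9][CH2:5][C@@H:1]1C=O` is a ring of five atoms with two stereocentres, at C6 and at C1. At the transition state the reacting atoms C6, N2, N9, C5 and C1 form a ring of five atoms, and the aldehyde carbonyl group is s-trans to the reacting C1-C5 double bond.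

Three things are open. Does the path pass through an intermediate? Where on the path does the transition state lie? How high is the barrier?

Two conventions are needed for the walk along the path: the bond orders are of Wiberg's kind, in the IAO basis, and what follows is electronic energy at B3LYP-D3(BJ)/def2-SVP in the gas phase wherever nothing else is named, with each barrier counted from the complex of the two partners.

On the number of stages, the path has a single stage.

The walk starts at the reactant end, where the distances to look at are those between the two pairs of atoms that are to be joined: at 1% of the stretch of the path in which the bonds change the electronic energy at B3LYP-D3(BJ)/def2-SVP in the gas phase is 3.7 kcal/mol above the complex of the two partners, with C6-C1 at 2.78 Å (bond order 0.05), N9-C5 at 2.59 Å (0.09).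

The next thing to look for is the top of the energy profile. In the calculation the transition state comes at 46% of the stretch of the path in which the bonds change, and judged by how far the bond changes have come, the transition state is early.

Just past the top the same two contacts are the ones to read again: at 49% of the stretch of the path in which the bonds change the electronic energy at B3LYP-D3(BJ)/def2-SVP in the gas phase is 11.8 kcal/mol above the complex of the two partners, with C6-C1 at 2.29 Å (bond order 0.33), N9-C5 at 2.05 Å (0.45).

How far along does each new bond reach the midpoint of its change? For the carbon-carbon contact, C6-C1 is half changed at 60% of the stretch of the path in which the bonds change. For the nitrogen-carbon contact, N9-C5 is half changed at 53% of that stretch.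

What remains is the height of the climb. The path's own profile has a 12.0 kcal/mol barrier in electronic energy above the complex of the two partners at B3LYP-D3(BJ)/def2-SVP in the gas phase. A single-point energy on the same geometries gives a 12.5 kcal/mol barrier in electronic energy above the complex of the two partners at ωB97M-V/def2-TZVP//B3LYP-D3(BJ)/def2-SVP in the gas phase.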